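As drawn, the reactant `C[O:9][CH:6](O)[NH:4][CH3:3]` has one central carbon, C6, that bears four different neighbours: a hydrogen, a hydroxyl group, the methoxy oxygen O9 and the amine nitrogen N4. N4 in turn carries one hydrogen and the methyl carbon C3. The products are `[H]/[N:4]=[CH:6]\O` and `C[O:9][CH3:3]`. Setting the two sides next to each other, C3-O9 forms, C3-N4 breaks and C6-O9 breaks, while C6-N4 rises to a double bond. The reacting atoms C3, N4, C6 and O9 form a ring of four atoms at the transition state.

The forecaster reasoned that the methyl group would have to be handed over from the same side on which it leaves, and it thought such an arrangement costly. It reasoned that the hydroxyl group and the nitrogen lone pair could both stabilise positive charge at C6, so that the cleavage of C6-O9 should be comparatively easy. The forecaster pictured a saddle point that would lie in the methyl transfer itself, where C3-N4 should be stretched but should keep a fair part of its bond. It argued that O9 would need to reach over to C3, so that C6-O9 should be very long and should be the bond further along. For the barrier the forecaster expected a very large value, which it thought the stabilisation at C6 would reduce somewhat.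

Bond orders (Wiberg, IAO basis) and IAO charges are ours, at B3LYP-D3(BJ)/def2-SVP on the geometries of the RGD1 data set. The saddle point and the energies are that set's own: electronic energies at B3LYP-D3/TZVP in the gas phase, each side as the set optimised it, each molecule on its own. The set assigned the saddle point to this reaction with a trained classifier, and it reports no path followed from it at a DFT level.

The optimised saddle point has C3-O9 at 1.96 Å and C3-N4 at 2.27 Å and C6-O9 at 1.59 Å at the transition state. On the nitrogen-methyl distance, the forecast of 2.00 Å for C3-N4 came out 0.27 Å too short. For the bond from C6 to the methoxy oxygen the verdict is that the forecast of 2.40 Å for C6-O9 came out 0.81 Å too long. The bond orders give a second view of the same picture: the bond order of C3-N4 at the transition state, 0.45, is smaller than that of C6-O9, 0.65. Expressed as shares of each bond's own change, C3-N4 has made 56% of its change in bond order at the transition state, and C6-O9 has made 32% of its change in bond order. The blind forecast that C6-O9 would be further along than C3-N4 at the transition state is one that the numbers lean against: they put C3-N4 ahead, though not by enough on every measure for a firm call. The new bond can be set beside these: C3-O9 has made 43% of its change in bond order at the transition state. The fourth ring bond shows a C6-N4 bond order of 1.27. As to where the saddle point stands between the two sides, the transition state is central, and the three forming and breaking bonds have made 44% of their change in bond order on average at the transition state.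

What does this four-membered arrangement cost? The calculation finds a barrier above the reactant that comes to 90.7 kcal/mol. Here the blind forecast of 78.0 kcal/mol for the barrier came out 12.7 kcal/mol too low. Comparing the two sides yields a reaction energy of 16.1 kcal/mol. The back reaction faces a reverse barrier of 74.6 kcal/mol above the separate products.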